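Two bonds to make and none to break outright in `CO/[CH:5]=[CH:3]/[CH:7]=[CH2:6].C[N:9]=[O:8]>>CO[C@H:5]1[CH:3]=[CH:7][CH2:6][N:9](C)[O:8]1`: C6-N9 and C5-O8. As drawn, from left to right, this step is a hetero-Diels-Alder reaction of a diene with a heterodienophile. The diene is a four-carbon chain, with C5 and C6 at its ends: double bonds at C3-C5 and C6-C7, a single bond at C7-C3. A methoxy group is on C5, and C6 is a methylene end. The heterodienophile is just the nitrogen-oxygen double bond N9-O8, with a methyl group on N9 and nothing further on O8. The product is one six-membered ring, running O8, C5, C3, C7, C6, N9. In that ring C3-C5, C6-C7 and N9-O8 each drop to a single bond, and C7-C3 rises to a double bond. C5 is a stereocentre as drawn, bonded to two oxygens, O8 and the methoxy oxygen. N9 is a ring nitrogen with three single bonds.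

A reaction energy is the difference between the separate, relaxed molecules of the two sides; one set of geometries, optimised at B3LYP-D3(BJ)/def2-SVP, serves both levels; the comparison is of electronic energies in the gas phase. This step's reaction energy is -31.2 kcal/mol at B3LYP/def2-SVP and -36.3 kcal/mol at B3LYP-D3(BJ)/def2-SVP; that is a shift of -5.1 kcal/mol. For this class (648 counted steps), the shift has its median at -6.7 kcal/mol; -8.3 kcal/mol to -5.1 kcal/mol holds eight of ten; this step, one of those counted, lies at the upper end of that span. On a further step of the class, the reaction energy at B3LYP-D3(BJ)/def2-SVP is estimated as the one at B3LYP/def2-SVP less 6.7 kcal/mol, usually to within 1.6 kcal/mol, as far as that span reaches from the median; that margin is on the change of level alone. Applied to this step, the rule turns -31.2 kcal/mol into -37.9 kcal/mol (less 6.7 kcal/mol); the value computed at B3LYP-D3(BJ)/def2-SVP is -36.3 kcal/mol; the difference, 1.6 kcal/mol, is inside the margin.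

How often such an estimate holds was counted on some computed cases of the class; for further cases it may hold less often.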